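`CC#C[CH2:6][C:8]#[N:4]`

Two bonds have to change: C6-C8 breaks and C6-N4 forms. That much can be read from `CC#C[CH2:6][C:8]#[N:4]>>CC#C[CH2:6][N+:4]#[C-:8]`. In the reactant `CC#C[CH2:6][C:8]#[N:4]` the methylene carbon C6 carries the cyano group through its carbon C8, and on its other side C6 is bonded to the methyl-capped alkyne. In the product `[C-:8]#[N+:4][CH2:6]C#CC` the same two-atom unit is attached to C6 through N4, with a formal positive charge on N4 and a formal negative charge on C8. The alkyne and its methyl group are drawn the same on both sides. C8 and N4 stay bonded to each other, so the three reacting atoms make a ring of three atoms at the transition state.

What has to be known before anything is said about that ring? Whose numbers these are.

The energies at B97-D3/def2-mSVP are electronic energies with zero-point energy in the gas phase, each side as the set optimised it: the energies and the saddle point come from the data set of Grambow, Pattanaik and Green, which checked that the motion of the imaginary mode fits the bonds that change and reports no path followed down from the saddle point. Ours, at B3LYP-D3(BJ)/def2-SVP on the set's geometries, are the bond orders (Wiberg, IAO basis), the IAO charges and any energy named at that level.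

How far does C6 sit from each of its two partners at the saddle point? The optimised structure has C6-N4 at 1.92 Å and C6-C8 at 1.88 Å at the transition state. Against what are these lengths to be read? The references are C6-C8 measuring 1.48 Å in the reactant and C6-N4 measuring 1.44 Å in the product.

Lengths alone do not say how much bonding is there. What do the bond orders show? They come out as C6-N4 with a bond order of 0.42 at the transition state and C6-C8 with a bond order of 0.49. As shares of each bond's own change: C6-N4 has made 42% of its change in bond order, and C6-C8 has made 54% of its change in bond order. Where does that place the saddle point between the two sides? By this count, on average the two forming and breaking bonds stand at 48% of their change in bond order, and the saddle point is central.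

Is this stationary point a saddle point of the proper kind? The frequencies include a single imaginary frequency of 442i cm-1.

Does charge build up on the methylene carbon? The calculation finds -0.28 e on C6 in the reactant and -0.14 e on C6 at the transition state. And on the carbon that is let go? There it is 0.13 e on C8 in the reactant and -0.08 e on C8 at the transition state.

Only now the cost. How high is the climb? The computed result is a barrier above the reactant that comes to 57.4 kcal/mol. How do the two sides compare? The step has a reaction energy of 21.9 kcal/mol. What then stands against the way back? The back reaction meets a reverse barrier of 35.5 kcal/mol above the product.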